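Student: In `CC[C:1]#[N+:9][CH2-:4].Clc1cccc([C:2]#[N:5])c1>>CC[C:1]1=[N:9][CH2:4][N:5]=[C:2]1c1cccc(Cl)c1`, C1-C2 and C4-N5 are the bonds to make, but which bonds go, and what are the molecules on each side?

As drawn, from left to right, this step is a 1,3-dipolar cycloaddition of a nitrile ylide to a nitrile.

On the left stands the ylide `[CH2-:4][N+:9]#[C:1]CC`, a chain of C1, N9 and C4, with a carbon-nitrogen triple bond at the C1 end, a positive formal charge on N9 and a negative one on C4. C1 carries an ethyl group, and C4 carries two hydrogens, a methylene end. The second molecule is `[N:5]#[C:2]c1cccc(Cl)c1`, a benzene ring with a cyano group, C2 triple-bonded to N5, and a chlorine meta to that group. On the right stands `CC[C:1]1=[N:9][CH2:4][N:5]=[C:2]1c1cccc(Cl)c1`, a five-membered ring with no formal charges drawn. In it, C4 stands between the two ring nitrogens, N9 and N5, and the ring carbons C1 and C2 are bonded to each other, with the ethyl group on C1 and the chlorophenyl ring on C2. Each new bond joins an end of the ylide to an end of the nitrile. No pair of atoms comes apart: what goes is one bond out of each triple bond. The ylide's carbon-nitrogen triple bond is a double bond on the product side, and C2-N5 is a double bond there too.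

The comparison is of electronic energies in the gas phase; reaction energies are differences between the separate, relaxed molecules of the two sides; one set of geometries, optimised at B3LYP-D3(BJ)/def2-SVP, serves both levels. For this step the calculation gives a reaction energy of -63.3 kcal/mol at B3LYP-D3(BJ)/def2-SVP and of -66.3 kcal/mol at ωB97M-V/def2-TZVP: the reaction energy shifts by -3.0 kcal/mol. Within the class, over 39 counted steps, the median shift is -2.9 kcal/mol and eight of ten fall between -3.7 kcal/mol and -2.3 kcal/mol; this step is among those counted and lies inside that span. With a further step of this class in hand, the estimate of the reaction energy at ωB97M-V/def2-TZVP is the value at B3LYP-D3(BJ)/def2-SVP less 2.9 kcal/mol, with a margin of 0.8 kcal/mol, as far as that span reaches from the median; such a margin covers the move from one level to the other and says nothing of the error left at the second. Applied to this step, the rule turns -63.3 kcal/mol into -66.2 kcal/mol (less 2.9 kcal/mol), where ωB97M-V/def2-TZVP gives -66.3 kcal/mol; 0.1 kcal/mol apart, inside the margin.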